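`C[CH2:8][NH:1][CH:2]=[O:4]`

Two groups share the nitrogen N1 in `C[CH2:8][NH:1][CH:2]=[O:4]>>[H]/[N:1]=[CH:2]/[O:4][CH2:8]C`: an ethyl group, attached through its methylene carbon C8, and a formyl group, whose carbon C2 bears one hydrogen and the doubly bonded O4; a single hydrogen completes N1. The steps of one class all share one pattern of changing bonds between the same elements; in this step a carbon-oxygen bond forms, a carbon-nitrogen bond breaks, a carbon-nitrogen single bond becomes a double bond and a carbon-oxygen double bond becomes a single bond; the members are steps that start from one molecule, taken from two public data sets and computed anew. The sorting looks at the changing bonds and at which of them share an atom, at nothing beyond in the molecule; the members hold up to 10 non-hydrogen atoms. The reactant is a formamide with an ethyl substituent on nitrogen, a neutral open-chain molecule with no formal charge on any atom. Besides N1, the methylene carbon C8 bears two hydrogens and the methyl group of the ethyl chain, and it is the atom that changes partner. C8-N1 breaks and C8-O4 forms, which transfers the ethyl group from nitrogen to the oxygen of the same formyl unit. N1-C2 rises to a double bond, and C2-O4 drops to a single bond. At the saddle point the reacting atoms C8, N1, C2 and O4 form a ring of four atoms. The product is an isomer of the reactant, also neutral and open-chain. New in it are the ethoxy group on C2, where O4 now bears C8, and the double bond at N1, which otherwise bears its one hydrogen. Geometries from B3LYP-D3(BJ)/def2-SVP; on them electronic energies in the gas phase, barriers from the minimum at the reactant end of the path. This step's barrier is 75.7 kcal/mol at M06-2X/def2-TZVP and 72.1 kcal/mol at ωB97M-V/def2-TZVP: it moves by -3.6 kcal/mol. Its class, 122 steps computed alike, has a median of -2.3 kcal/mol for that change, with eight of ten from -3.6 kcal/mol to -1.6 kcal/mol: this step lies at the lower edge of that span. What to allow for on a next step of this class computed alike: 1.3 kcal/mol around the barrier at M06-2X/def2-TZVP with the class's median added, as in eight of ten or more of these steps. With nothing added this step's barriers at M06-2X/def2-TZVP and at ωB97M-V/def2-TZVP lie 3.6 kcal/mol apart; once the median is added the distance is 1.3 kcal/mol (the sum: 73.4 kcal/mol): within the allowance. This step belongs to the 122 steps counted.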